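We begin with the ring of six reacting atoms, and we draw the reaction that closes it: `CO/[CH:4]=[CH:2]/[CH:3]=[CH2:1].C1CC1[CH:7]=[S:9]>>CO[C@H:4]1[CH:2]=[CH:3][CH2:1][C@H:7](C2CC2)[S:9]1`. Going round the ring, we meet C1, C3, C2, C4, S9 and C7. The step drawn here, read from left to right, is a hetero-Diels-Alder reaction of a diene with a thiocarbonyl compound. Two bonds form, C1-C7 and C4-S9. C7-S9 drops to a single bond, C1-C3 drops to a single bond, C2-C4 drops to a single bond, and C3-C2 rises to a double bond. The transition state is exo, with the cyclopropyl group as the reference. How high is its barrier? Which kind of energy do we mean when we quote it, and from which zero do we count?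

Energies are given in electronic energy at ωB97M-V/def2-TZVP//B3LYP-D3(BJ)/def2-SVP in the gas phase and a barrier is counted from the separated molecules, unless something else is named. On that footing the calculation gives a barrier of 11.7 kcal/mol at ωB97M-V/def2-TZVP//B3LYP-D3(BJ)/def2-SVP in the gas phase, in electronic energy, above the separated molecules.

Now we walk up the ladder of energies, one rung at a time. The first rung holds a barrier of 13.2 kcal/mol at ωB97M-V/def2-TZVP//B3LYP-D3(BJ)/def2-SVP in the gas phase, in electronic energy with zero-point energy, above the separated molecules. The next rung brings a barrier of 12.6 kcal/mol at ωB97M-V/def2-TZVP//B3LYP-D3(BJ)/def2-SVP in the gas phase, in enthalpy, above the separated molecules. The rung after that brings a barrier of 26.1 kcal/mol at ωB97M-V/def2-TZVP//B3LYP-D3(BJ)/def2-SVP in the gas phase, in free energy (harmonic, 1 atm), above the separated molecules. The treatment of low modes after Grimme places each vibration's entropy between that of a harmonic oscillator and that of a free rotor, closer to the rotor the softer the vibration, while zero-point energy and enthalpy stay harmonic. With that treatment we reach a barrier of 26.9 kcal/mol at ωB97M-V/def2-TZVP//B3LYP-D3(BJ)/def2-SVP in the gas phase, in free energy (low modes after Grimme, 1 atm), above the separated molecules. Now we turn to the other standard state, where we find a barrier of 24.2 kcal/mol at ωB97M-V/def2-TZVP//B3LYP-D3(BJ)/def2-SVP in the gas phase, in free energy (harmonic, 1 M), above the separated molecules. Beside it stands a barrier of 25.0 kcal/mol at ωB97M-V/def2-TZVP//B3LYP-D3(BJ)/def2-SVP in the gas phase, in free energy (low modes after Grimme, 1 M), above the separated molecules.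

From where do we count? Up to here our zero has been the separated molecules. The two partners also form a complex, and counted from the complex of the two partners the barrier in electronic energy at B3LYP-D3(BJ)/def2-SVP in the gas phase is 4.9 kcal/mol higher than counted from the separated molecules. The depth of the complex is no sharp number here: in a double-zeta basis close partners borrow each other's basis functions, and that lowers both the complex and the transition state by a few kcal/mol against the separated molecules. The calculation then has a barrier of 14.5 kcal/mol at ωB97M-V/def2-TZVP//B3LYP-D3(BJ)/def2-SVP in the gas phase, in electronic energy, above the complex of the two partners. Alongside it stands a barrier of 17.4 kcal/mol at ωB97M-V/def2-TZVP//B3LYP-D3(BJ)/def2-SVP in the gas phase, in free energy (low modes after Grimme, 1 atm), above the complex of the two partners.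

Where does the step lead? The step shows a -34.0 kcal/mol reaction energy at ωB97M-V/def2-TZVP//B3LYP-D3(BJ)/def2-SVP in the gas phase, in electronic energy, between the minima at the two ends of the path. It also shows a -28.5 kcal/mol reaction energy at B3LYP-D3(BJ)/def2-SVP in the gas phase, in electronic energy, between the minima at the two ends of the path.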